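Bonds to make and break in `CC[C@]1(C)C[C@H:4]2[CH:7]=[CH:5][C@@H:8]1[N:6]=[N:3]2>>CC[C@]1(C)C[CH:4]=[CH:7][CH:5]=[CH:8]1.[N:3]#[N:6]`: C4-N3 and N6-C8 are drawn as breaking, and no pair of atoms that is unbonded on the left is bonded on the right. The step drawn here, read from left to right, is a retro-Diels-Alder loss of dinitrogen from the bicyclic adduct of an azine and an alkene. The left side is a single bicyclic molecule: C4 and C8 are its bridgeheads, each carrying one hydrogen, and three two-atom bridges link them. One bridge is the nitrogen pair, N3 on C4 and N6 on C8, with a double bond between the two nitrogens and no other substituent on either. The second bridge is C7 on C4 and C5 on C8, joined by a double bond. The third is a methylene on C4 and, on C8, a ring carbon bearing one ethyl and one methyl group. C4 and C8 are both drawn as stereocentres on the left and as alkene carbons on the right. The right side has two molecules. One is dinitrogen: N3-N6 is a double bond on the left and a triple bond on the right. The other is a cyclohexadiene, and its ring has six carbons. In that ring, C4-C7 rises to a double bond, C8-C5 rises to a double bond, and C5-C7 drops to a single bond. The energies are electronic, in the gas phase; one set of geometries, optimised at B3LYP-D3(BJ)/def2-SVP, serves both levels; reaction energies are differences between the separate, relaxed molecules of the two sides. For this step the calculation gives a reaction energy of -39.9 kcal/mol at B3LYP/def2-SVP and of -34.8 kcal/mol at B3LYP-D3(BJ)/def2-SVP: a shift of +5.1 kcal/mol. Among the 538 steps counted for this class, shifts run from +4.8 kcal/mol to +5.9 kcal/mol in eight cases of ten, with a median of +5.4 kcal/mol; this step is among those counted and lies inside that span. As to a further step of the class, the reaction energy at B3LYP-D3(BJ)/def2-SVP is estimated as the one at B3LYP/def2-SVP plus 5.4 kcal/mol, allowing 0.6 kcal/mol, that span's farthest reach from its median; the margin is on the shift between the two levels alone, not on how accurate either level is. On this step: -39.9 kcal/mol plus 5.4 kcal/mol gives -34.5 kcal/mol; at B3LYP-D3(BJ)/def2-SVP the calculation gives -34.8 kcal/mol; 0.3 kcal/mol apart, inside the margin.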